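I look at `[H]/N=[CH:3]/[N:7](C)O[CH:8]=[CH2:5]` and at `[H]/N=[CH:3]/[CH2:5][CH:8]1O[N:7]1C`, and I begin where the forecaster began. The forecaster pictured the vinyl end attacking the amidine carbon. It reasoned that the nitrogen, once pushed off that carbon, would swing over to the carbon next to oxygen. To the forecaster this was one move, with carbon-carbon bond making, nitrogen migration and ring closure coupled.

Let me fix the bookkeeping from the drawings. C3-C5 forms. N7-C8 forms. N7-C3 breaks. In the product a ring of three atoms holds C8, the oxygen and N7. The methyl group stays on N7 throughout. The imine end beyond C3 is drawn the same on both sides.

Now the barrier, as the forecaster saw it. The forecaster argued that the carbon-nitrogen bond to be cut would be stabilised by delocalisation with the imine nitrogen. It thought that cutting this bond should be costly. The forecaster judged that the three-membered product ring should make the step cost energy. It reasoned that the methyl group and the imine hydrogen would give no help. The forecaster concluded that the barrier should be that of a demanding thermal rearrangement.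

Then the geometry. The forecaster inferred that a saddle point before a costly product should look like that product. It expected the new carbon-carbon contact to be fairly developed. It expected the nitrogen-carbon contact to be further developed still, and it reasoned that those two atoms would start close, separated only by the oxygen. The forecaster guessed a late transition state.

That is the forecast. I move to the calculation, geometry first. The reacting atoms C3, C5, C8 and N7 form a ring of four atoms at the saddle point. I take the carbon-carbon contact. The optimised saddle point has C3-C5 at 2.15 Å at the transition state. On that distance, the forecast of 1.98 Å for C3-C5 came out 0.17 Å too short. For scale, the finished bond is C3-C5 at 1.51 Å at the product end of the path.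

Next the ring-closing contact. Here I find N7-C8 at 1.51 Å at the transition state. The forecast of 1.85 Å for N7-C8 came out 0.34 Å too long. The finished ring bond is N7-C8 at 1.42 Å at the product end of the path.

The bond to be cut comes next. It starts as N7-C3 at 1.39 Å at the reactant end of the path. At the top of the path the structure shows N7-C3 at 1.54 Å at the transition state.

How far has each bond come? I need a convention: charges are IAO charges and bond orders are Wiberg bond orders in the IAO basis, at B3LYP-D3(BJ)/def2-SVP. Then, bond by bond: C3-C5 has covered 41% of the way to its product bond order at the transition state. N7-C8 has covered 77% of the way to its product bond order. N7-C3 has covered 29% of the way to its product bond order. I note that at the transition state, N7-C8 is further along than C3-C5. Over all of them, the three forming and breaking bonds have made 49% of their change in bond order on average at the transition state. As to where the saddle point sits, the blind forecast that the transition state would be late does not hold: the saddle point is central.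

A look at the charges on the vinyl end. C5 carries -0.36 e on C5 at the reactant end of the path and then -0.53 e on C5 at the transition state. Its neighbour has 0.07 e on C8 at the reactant end of the path and then 0.22 e on C8 at the transition state.

Now the energies. The convention once: barriers are counted from the minimum at the reactant end of the path; unless something else is named they are given in electronic energy, in the gas phase, at ωB97M-V/def2-TZVP//B3LYP-D3(BJ)/def2-SVP. The two ends of the path are linked by a reaction energy in electronic energy between the minima at the two ends of the path at ωB97M-V/def2-TZVP//B3LYP-D3(BJ)/def2-SVP in the gas phase that comes to 4.5 kcal/mol. How high is the climb? I check the other functionals on the way. One gives a barrier of 78.1 kcal/mol in electronic energy above the minimum at the reactant end of the path at B3LYP-D3(BJ)/def2-SVP in the gas phase. Another gives a barrier of 75.5 kcal/mol in electronic energy above the minimum at the reactant end of the path at M06-2X/def2-TZVP//B3LYP-D3(BJ)/def2-SVP in the gas phase. The reference calculation yields a barrier of 76.3 kcal/mol in electronic energy above the minimum at the reactant end of the path at ωB97M-V/def2-TZVP//B3LYP-D3(BJ)/def2-SVP in the gas phase. Set against this number, the blind forecast of 39.0 kcal/mol for the barrier in electronic energy above the minimum at the reactant end of the path at ωB97M-V/def2-TZVP//B3LYP-D3(BJ)/def2-SVP in the gas phase came out 37.3 kcal/mol too low.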